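Start with the groups on and next to the reacting atoms in the drawing: `CC(=O)[N-:3][N+:2](C)=[CH2:5].CC[C:4]#[CH:8]>>CC[C:4]1=[CH:8][N:3](C(C)=O)[N:2](C)[CH2:5]1`.

As drawn, from left to right, this step is a 1,3-dipolar cycloaddition of an azomethine imine to an alkyne.

The azomethine imine `[CH2:5]=[N+:2](C)[N-:3]C(C)=O` is a chain of three atoms, C5, N2 and N3. C5 is a methylene end, double-bonded to N2. N2 carries a methyl group and the formal positive charge. N3, bonded to N2, carries an acetyl group and the formal negative charge. The alkyne `[CH:8]#[C:4]CC` has its triple bond between C4 and C8: C8 is the terminal carbon with one hydrogen, and C4 carries an ethyl group. The product `CC[C:4]1=[CH:8][N:3](C(C)=O)[N:2](C)[CH2:5]1` is a neutral five-membered ring made of C4, C8, N3, N2 and C5, with its two nitrogens as neighbours. Two bonds are new on the product side. C5-C4 forms between the methylene end and the ethyl-bearing alkyne carbon. N3-C8 forms between the acetyl-bearing nitrogen and the terminal alkyne carbon. What is gone is one bond from each multiple link: C5-N2 drops to a single bond, and C4-C8 drops to a double bond, the one double bond of the ring.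

Electronic energies in the gas phase are used throughout; only the level of the energy changes: the geometries are those of B3LYP-D3(BJ)/def2-SVP; each reaction energy is taken between the separate, relaxed molecules of the two sides. At M06-2X/def2-TZVP this step's reaction energy is -59.8 kcal/mol; at ωB97M-V/def2-TZVP it is -62.5 kcal/mol; that is a shift of -2.7 kcal/mol. For this class (137 counted steps), the shift has a median of -3.2 kcal/mol, eight of ten from -4.0 kcal/mol to -2.5 kcal/mol; among those counted, this step lies inside that span. On a further step of the class, the estimate of the reaction energy at ωB97M-V/def2-TZVP is the value at M06-2X/def2-TZVP less 3.2 kcal/mol, allowing 0.8 kcal/mol (how far the span above reaches from its median); the margin tells how well the one level can stand in for the other in this class, not how accurate either is. Worked on this step, -59.8 kcal/mol less 3.2 kcal/mol makes -63.0 kcal/mol; the value computed at ωB97M-V/def2-TZVP is -62.5 kcal/mol; the difference, 0.5 kcal/mol, is inside the margin.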